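`[CoH:8]<-1(<-[P:7](c2ccccc2)(c2ccccc2)c2ccccc2)(<-[CH2:4]=[CH:3]1[C@H]([OH:2])[C@@H](O)CN)(<-[C-]#[O+])<-[C-:5]#[O+:1]`

I begin on the metal, with the groups that sit on Co8 in this step: `[CoH:8]<-1(<-[P:7](c2ccccc2)(c2ccccc2)c2ccccc2)(<-[CH2:4]=[CH:3]1[C@H]([OH:2])[C@@H](O)CN)(<-[C-]#[O+])<-[C-:5]#[O+:1]>>[Co:8](<-[C-:5]#[O+:1])(<-[P:7](c1ccccc1)(c1ccccc1)c1ccccc1)([C@@H:3]([C@@H]([C@H](CN)O)[OH:2])[CH3:4])<-[C-]#[O+]`

The ligands on Co8 at the start include triphenylphosphine and two carbon monoxide ligands. Beside them I read the hydride H8 and the alkene C3-C4, held side-on. That alkene carries a chain with hydroxyl groups, and the chain ends in a primary amine. I keep one carbon monoxide in mind, C5-O1, and one hydroxyl hydrogen, H2.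

What happens here is a hydride shift from cobalt to the end carbon of a bound alkene. C4-H8 forms while Co8-H8 and Co8-C4 turn into an agostic contact.

The drawing leaves me questions. How does the alkene sit against the hydride? Where does the phosphine stand once the hydride has moved? Does anything still hold the new methyl end on cobalt? Does H2 come near O1? What spin do I take? What does the climb cost?

Both geometries and energies are those of OrbMol v2 (a neural network potential); OrbMol v2 was fitted to ωB97M-V/def2-TZVPD, and a small network taught at that level on like steps corrected geometries and energies alike. I take the shape first. The alkene starts turned across the bond from Co8 to H8 and has not fully lined up at the transition state. At the start P7 stands beside H8 on Co8, and at the end it still stands beside H8. The complex was treated as a singlet throughout.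

I turn to the lengths around the moving hydrogen. C4-H8 is 1.68 Å at the top and 1.16 Å at the finish. Co8-H8 measures 1.49 Å at the top, against 1.47 Å at the outset and 1.74 Å at the finish. Co8-C4 passes from 2.05 Å through 2.10 Å at the top to 2.20 Å. It is not drawn, but at the end H8 and C4 are still held by Co8, an agostic contact.

Next I read the alkene carbons. At the top C3-C4 is 1.41 Å; it is 1.40 Å at the outset and 1.50 Å at the finish. Co8-C3 runs from 2.06 Å at the top to 1.96 Å at the finish.

Then I read the other ligands on cobalt. Co8-C5 goes from 1.81 Å at the outset to 1.76 Å at the top and to 1.74 Å at the finish. Co8-P7 moves from 2.18 Å through 2.21 Å at the top to 2.23 Å. At the outset the distance H2···O1 is 4.4 Å, at the top 2.3 Å, at the finish 2.3 Å.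

Now I come to the energies. The scale is gas-phase electronic energy, from the first minimum. The path crosses a saddle point 11.6 kcal/mol above the start. A single initial conformer underlies the barrier. The end lies at 0.5 kcal/mol against the start, which counts as level. Zero-point energy is left out of the electronic energies, and a hydrogen moves in this step.

I note what this walk covers. One arrangement of the ligands was computed. No other reactive group of the molecule was tested. The earlier and later steps of the cycle were left out. The calculation did not choose which carbon ends on cobalt; the drawing set it.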